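Given `C[C:6]#[N+:1][CH2-:7].c1ccc(S[CH:3]=[CH2:4])cc1>>C[C:6]1=[N:1][CH2:7][C@H:3](Sc2ccccc2)[CH2:4]1`, which bonds have to be made and broken, between which labelled atoms, and what stands at those atoms?

The step drawn here, read from left to right, is a 1,3-dipolar cycloaddition of a nitrile ylide to an alkene.

Two bonds have to be made, C6-C4 and C7-C3, and no bond is broken outright. The left side holds two molecules. One is the nitrile ylide, a chain in which C6 is triple-bonded to N1, N1 carries a formal positive charge and C7 carries a formal negative charge. The other is the alkene phenyl vinyl sulfide, whose double bond is C4-C3. The right side holds one molecule, a cyclic imine. Its ring has five members, one of them nitrogen. The new bond C6-C4 joins the ylide's carbon C6 to the methylene end of the alkene, C4. The new bond C7-C3 joins the ylide's methylene carbon C7 to the sulfur-bearing alkene carbon C3. C4-C3 drops to a single bond. The carbon-nitrogen triple bond of the ylide is drawn as a double bond in the product, and both formal charges are gone. C6 bears a methyl group. C7 and C4 each bear two hydrogens. C3 bears the phenylthio group and one hydrogen, and the product is drawn with a defined configuration at this stereocentre.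

A single level serves throughout, B3LYP-D3(BJ)/def2-SVP in the gas phase, for geometries and harmonic frequencies too; both reaction energies are taken between the separate, relaxed molecules of the two sides, the reactant side's energy being taken off the product side's; the class is one in which two molecules become one; free energies are for ideal gases at 298.15 K, each species at 1 atm. This step's reaction energy: -72.9 kcal/mol in electronic energy, -53.0 kcal/mol in free energy; the correction is +19.9 kcal/mol. The entropy term alone comes to +15.5 kcal/mol: the product is one molecule where two moved and turned freely, and that motion is now vibration; the remaining +4.4 kcal/mol of the correction comes from zero-point energy and thermal enthalpy. Whatever the class, over 22,021 computed steps in which two molecules become one, the largest with 28 non-hydrogen atoms, the median correction is +18.1 kcal/mol, four in five from +16.1 kcal/mol to +19.7 kcal/mol; so a step of no known class is estimated by its electronic reaction energy plus 18.1 kcal/mol, with 2.0 kcal/mol as the margin. That count is mostly of cycloadditions, though, and a whole class of any kind can lie outside its margin, often at about 15 kcal/mol. Within the class, over 262 counted steps, the correction has its median at +19.4 kcal/mol; +18.3 kcal/mol to +20.3 kcal/mol holds four of five; this step lies inside that range. The finer rule puts the reaction energy in free energy of a further step of the class at its electronic reaction energy plus 19.4 kcal/mol, margin 1.1 kcal/mol, that range's farthest reach from its median; the two margins come from how far the corrections scatter; the error of the level itself is in neither. Worked on this step, the rule by the count of molecules gives -54.8 kcal/mol; computed: -53.0 kcal/mol; 1.8 kcal/mol apart, inside the count's margin of 2.0 kcal/mol. With the class's median instead, -72.9 kcal/mol plus 19.4 kcal/mol makes -53.5 kcal/mol, 0.5 kcal/mol away from the computed -53.0 kcal/mol, inside the class's margin of 1.1 kcal/mol; on this step the class's rule is the closer of the two.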